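`CC(=O)[C:8]#[N+:5][O-:3].C[C:4](c1ncco1)=[O:6]`

An acetyl group sits on C8, and a methyl group and an oxazole ring sit on C4, in `CC(=O)[C:8]#[N+:5][O-:3].C[C:4](c1ncco1)=[O:6]>>CC(=O)[C:8]1=[N:5][O:3][C@@:4](C)(c2ncco2)[O:6]1`. The step drawn here, read from left to right, is a 1,3-dipolar cycloaddition of a nitrile oxide to a carbonyl group.

The left-hand molecule is a short chain: a methyl group, the acetyl carbonyl carbon, then C8, N5 and O3 in that order. C8 carries no hydrogen; its two neighbours are the acetyl carbon and N5, to which it is drawn with a triple bond. N5 bears a formal positive charge, and O3, at the end of the chain, bears a formal negative charge. The right-hand molecule is a methyl ketone, with C4 as its carbonyl carbon and O6 as its carbonyl oxygen. The third group on C4 is the oxazole, a ring of five atoms with one nitrogen and one oxygen, attached through the carbon that lies between those two. That ring is drawn unchanged in the product, and so is the acetyl carbonyl on C8.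

Two bonds form in this step. C8-O6 joins C8 to the ketone oxygen, and O3-C4 joins the end oxygen of the nitrile oxide to the ketone carbon. C8-N5, a triple bond as drawn on the left, is a double bond on the right. O6-C4 drops to a single bond. The product has a new ring of five atoms, C8, N5, O3, C4 and O6, and it carries no formal charges. C8 now bears the acetyl group, and C4 now bears two ring oxygens beside its methyl group and oxazole, which makes it a stereocentre, drawn as one configuration.

Counted from the separated molecules: electronic energies, gas phase, geometries from B3LYP-D3(BJ)/def2-SVP throughout. 7.8 kcal/mol at B3LYP-D3(BJ)/def2-SVP, 11.7 kcal/mol at B3LYP-D3(BJ)/def2-TZVP: this step's barrier moves by +3.9 kcal/mol between the two. Over 47 steps of the class, computed alike, that change has a median of +2.7 kcal/mol; its middle eight tenths run from +1.5 kcal/mol to +3.6 kcal/mol: this step lies over the upper end of that span. What to allow for on a next step of this class computed alike: 1.2 kcal/mol around the barrier at B3LYP-D3(BJ)/def2-SVP with the class's median added, as in eight of ten or more of these steps. For this step too the sum came within the allowance: 10.5 kcal/mol, 1.2 kcal/mol from its barrier at B3LYP-D3(BJ)/def2-TZVP; the allowance is the longer of the span's two sides, so a step beyond the span's nearer end can still lie within the allowance; without the median added the miss is 3.9 kcal/mol; this step is one of the 47 steps counted.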